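In the step `CC[c:6]1o[cH:5][cH:8][cH:7]1.COC(=O)C[CH:1]=[O:4]>>CC[C@@:6]12O[C@@H:5]([CH:8]=[CH:7]1)[C@@H:1](CC(=O)OC)[O:4]2`, an ethyl group sits on C6, one of the two carbons bonded to the ring oxygen of the five-membered ring. The other such carbon, C5, carries a hydrogen, and C7 and C8 complete the ring, with C7 bonded to C6 and C8 bonded to C5. In the second molecule, the carbonyl carbon C1 carries a hydrogen and a methylene group, and that methylene group carries the ester group.

The step drawn here, read from left to right, is a hetero-Diels-Alder reaction of a diene with a heterodienophile.

Two bonds form, C5-C1 and C6-O4. The carbon bearing the ethyl group thus ends up bonded to O4, and C5 ends up bonded to C1. C1-O4 drops to a single bond, C8-C7 rises to a double bond, and C5-C8 and C7-C6 each drop to a single bond. As drawn, the ethyl group and the ester group keep their own bonds. At the saddle point, the reacting atoms form a ring of six atoms, and the shape is endo.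

The saddle point and the minima on both sides were optimised at B3LYP-D3(BJ)/def2-SVP; each other level is a single point on those geometries. This discussion stays with this one saddle point and gives no ranking of the levels. Two questions are open. What does each change of level do to the barrier? And how high is the barrier at each level?

Unless something else is named, an energy here is an electronic energy at B3LYP-D3(BJ)/def2-SVP in the gas phase and a barrier is counted from the separated molecules. The shifts come ahead of the barriers. With B3LYP-D3(BJ)/def2-SVP as the reference, B3LYP/def2-SVP//B3LYP-D3(BJ)/def2-SVP gives a barrier, counted from the separated molecules, that is 8.2 kcal/mol higher, in electronic energy in the gas phase. For the remaining single-point level, with B3LYP-D3(BJ)/def2-SVP as the reference, PBE0-D3(BJ)/def2-SVP//B3LYP-D3(BJ)/def2-SVP gives a barrier, counted from the separated molecules, that is 3.4 kcal/mol lower, in electronic energy in the gas phase.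

How high, then, are the barriers themselves? Level after level on the same structures (the saddle point and the minima on both sides, from B3LYP-D3(BJ)/def2-SVP), the barrier in electronic energy above the separated molecules in the gas phase reads 17.7 kcal/mol at B3LYP-D3(BJ)/def2-SVP, 25.9 kcal/mol at B3LYP/def2-SVP and 14.3 kcal/mol at PBE0-D3(BJ)/def2-SVP.

The two ends of the path form a separate question, one that leaves the saddle point aside: how does the product stand against the separated molecules? The calculation assigns the step a 0.8 kcal/mol reaction energy between the separate, relaxed molecules of the two sides, in electronic energy at B3LYP-D3(BJ)/def2-SVP in the gas phase. Next in the same order of levels stands an 8.6 kcal/mol reaction energy between the separate, relaxed molecules of the two sides, in electronic energy at B3LYP/def2-SVP//B3LYP-D3(BJ)/def2-SVP in the gas phase. The series closes with a -6.7 kcal/mol reaction energy between the separate, relaxed molecules of the two sides, in electronic energy at PBE0-D3(BJ)/def2-SVP//B3LYP-D3(BJ)/def2-SVP in the gas phase.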